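Start with the bonds to be made and broken in `C[C:3]1=[C:9](c2ccccc2)[C@:1]2(Cl)[C:2](=O)[O:5][C@H:10]1[CH:8]=[CH:7]2>>O=[C:2]=[O:5].C[c:3]1[cH:10][cH:8][cH:7][c:1](Cl)[c:9]1-c1ccccc1`: none has to be made between atoms that stand apart in the reactant, and two have to break, C1-C2 and C10-O5. As drawn, from left to right, this step is a retro-Diels-Alder loss of carbon dioxide from the bicyclic adduct of a 2-pyrone and an alkyne.

What are you looking at on the left? Take the two bridgehead carbons, C1 and C10, and you will see three bridges of two atoms each running between them. One bridge is C9 and C3, drawn with a double bond between them. A second is C7 and C8, also drawn with a double bond. The third is C2 and O5, the ester group held in the cage: C2 is the carbonyl carbon, and O5 is its ring oxygen, bound to C10. Notice that both breaking bonds belong to this one bridge, C1-C2 at its carbon end and C10-O5 at its oxygen end.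

What sits on the reacting atoms? C1 carries a chlorine atom, with C2, C7 and C9 as its other neighbours. C10 carries a hydrogen atom, with O5, C3 and C8 as its other neighbours. Now go one atom further out. Beside C1, C9 bears the phenyl group and C7 bears a hydrogen atom. Beside C10, C3 bears the methyl group and C8 bears a hydrogen atom.

And what comes out on the right? The bridge leaves as carbon dioxide: C2 keeps its carbonyl oxygen, and O5-C2 rises to a double bond. The six carbons C1, C9, C3, C10, C8 and C7 already form a six-membered ring in the reactant, and they stay a ring, now a benzene ring. C1-C7, C1-C9, C8-C10 and C10-C3, drawn single on the left, gain double-bond character. C9-C3 and C7-C8, drawn double on the left, become bonds of that benzene ring like the other four. Read around the product and you find the phenyl group on C9, flanked by C1 with its chlorine atom and C3 with its methyl group.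

So where on the path from this cage to these two molecules does the saddle point stand, and where does that put it among its like?

Counted from the minimum at the reactant end of the path, the energies are electronic, at B3LYP-D3(BJ)/def2-SVP in the gas phase; how far a bond has come is measured by the share made of its change in Wiberg bond order from end to end of the path. The step has a barrier of 14.1 kcal/mol and a reaction energy of -54.1 kcal/mol. At the saddle point C1-C2 measures 1.79 Å (bond order 0.61) and C10-O5 measures 1.91 Å (bond order 0.46). The 372 steps of its class, computed alike, have a median of 39% for how far the two breaking bonds have come at the saddle point, and eight of ten lie between 36% and 41%; here it is 40% on the mean: this step lies at the upper edge of that span, within a point of its end. Of these steps the half with a reaction energy of -53.4 kcal/mol or under has its saddle points at a median of 39%, the other half at 39%: within a point of each other: in this class the two halves do not part; this step is of the more downhill half. Beside two other classes computed alike, from the most downhill on, each with its median reaction energy and the median of how far the bonds have come at its saddle points: this step's own class, 372 steps: -53.4 kcal/mol, 39%; 179 steps of the kind a [4+2] cycloaddition of an alpha-oxoketene with a carbonyl compound to a 1,3-dioxin-4-one: -23.6 kcal/mol, 23%; 92 steps of the kind an uncatalysed transfer of two hydrogens from an alcohol to an imine: +4.0 kcal/mol, 51%. Of every 100 steps of this step's class 0 have the bond in C1-C2's place further along at the saddle point, 83 the one in C10-O5's place, and in 17 the two are level or no call can be made; in this step C10-O5 is the further along. Eight of ten or more of the steps of this step's class keep within 3 points of its median; allow for as much on a next step of the class.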